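Begin with what is drawn: `C1CCCCCC(NCC([C@H]2C[C@H]([C@]([CH:6]=[CH2:7])(CC2)C)C(=C)C)=C)C1.[N+:5]([O-:2])#[C:1]c1ccc(F)cc1>>[C@]1([C@@H:6]2[O:2][N:5]=[C:1](c3ccc(F)cc3)[CH2:7]2)(C)[C@H](C(=C)C)C[C@@H](CC1)C(CNC1CCCCCCC1)=C`. The substrate on the left carries a vinyl group, with C6 as its inner carbon and C7 as its terminal carbon. That group sits on a carbon of a six-membered ring, and the same carbon bears a methyl group. The next ring carbon bears an isopropenyl group, and further round the ring stands a side chain with an alkene, a secondary amine and an eight-membered ring. The partner is the fluorophenyl nitrile oxide, with C1, N5 and O2 in a row and the fluorophenyl ring on C1. On the right, C7-C1 and C6-O2 are new bonds, C7-C6 falls to a single bond, and C1-N5 falls from a triple to a double bond. The product has a new five-membered ring, and the isopropenyl group and the side chain appear unchanged. The drawing shows a cycloaddition of a nitrile oxide to a terminal alkene.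

The forecaster had the structures, the bonds that change, the method and the questions, but no number. It reasoned that an unactivated vinyl group would gain little from orbital polarisation. It judged that the quaternary ring carbon beside C6 should hinder the approach of O2 and raise the barrier slightly. The forecaster argued that the para-fluorophenyl group would have only a small electronic effect. The forecaster thought that bending the linear dipole would cost energy, but it reasoned that the high energy of nitrile oxides should keep the intrinsic barrier in check. It expected attraction between the aryl ring and the large framework to offset part of the hindrance. The forecaster pictured an early transition state with both forming bonds long. It reasoned that C7 was open and that C7-C1 should be the shorter forming bond. It argued that oxygen bonding tended to come later and that the hindered site should make C6-O2 the longer one.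

The source of both geometries and energies is OrbMol v2, which is a neural network potential. The potential was built to copy ωB97M-V with def2-TZVPD. A small network trained on related steps at the potential's target DFT level corrected geometries and energies alike. The scale is gas-phase electronic energy, from the separate molecules.

The climb comes out as a 13.0 kcal/mol barrier. The blind guess of 11.0 kcal/mol for the barrier proved 2.0 kcal/mol too low. For the whole step the calculation shows a -52.8 kcal/mol reaction energy, between the separate, relaxed molecules of the two sides. The barrier belongs to a single initial conformer.

Next, the bonds at the saddle point. GFN2-xTB yielded the Wiberg bond orders and the charges. The two new bonds stand at a bond order of 0.27 for C7-C1 in the transition structure and a bond order of 0.17 for C6-O2. The same picture shows a bond order of 1.69 for C7-C6, a bond order of 2.05 for C1-N5 and a bond order of 1.38 for N5-O2.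

For scale, the finished ring has C7-C1 at 1.51 Å at the product end of the path and C6-O2 measuring 1.45 Å in the path's last minimum. Back at the transition state, the carbon-carbon contact appears as C7-C1 measuring 2.16 Å in the transition structure. The forecast of 2.22 Å for C7-C1 lay 0.06 Å too long. The oxygen side has C6-O2 measuring 2.36 Å at the saddle point. The guess of 2.42 Å for C6-O2 was 0.06 Å too long.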